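Begin with what the drawing shows. The nitrone `[CH2:3]=[N+:5]([O-:4])CC(=O)OC` has a bare methylene end, C3, double-bonded to N5, which carries a formal positive charge. O4 is single-bonded to N5 and carries a formal negative charge. N5 also bears a side chain in which one methylene group stands between it and the ester group. The partner `[CH:2]#[C:6]OC` is a triple bond with two unlike ends: C6 bears the methoxy group and C2 bears one hydrogen.

What has to be settled next is which atoms can pair. C3 and O4 are the two ends of the nitrone and C2 and C6 are the two ends of the alkyne, so there are two ways to join them. On the substituted carbon at oxygen path, C3-C2 and O4-C6 form and give `COC(=O)C[N:5]1[CH2:3][CH:2]=[C:6](OC)[O:4]1`, with the methoxy-bearing carbon bonded to the ring oxygen. On the substituted carbon at carbon path, C3-C6 and O4-C2 form and give `COC(=O)C[N:5]1[CH2:3][C:6](OC)=[CH:2][O:4]1`, with the methoxy-bearing carbon bonded to the ring methylene. Each way, two bonds form and the reacting atoms make a ring of five atoms at the transition state. C3-N5 drops to a single bond and C2-C6 drops to a double bond on both paths. None of this says how high either barrier is.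

What could one argue from the drawing alone? The forecaster reasoned that the methoxy group would make the alkyne the electron-giving partner. It reasoned that the empty orbital of the nitrone would be concentrated on C3. The ester group should lower that orbital further. The methoxy group should also place the filled orbital of the alkyne mainly on C2, and it should leave C6 as the positively polarised end. The forecaster judged that C3 with C2 and O4 with C6 would be the best matched pairing. The forecaster expected that the substituted carbon at oxygen path would have the lower barrier. It guessed a definite size for the gap as well.

The level is ωB97M-V/def2-TZVP//B3LYP-D3(BJ)/def2-SVP in the gas phase and the energies are given in electronic energy, unless something else is named; a barrier is counted from the separated molecules. Now the order of the two barriers. The blind forecast that the substituted carbon at oxygen path would have the lower barrier holds: the barrier in electronic energy above the separated molecules at ωB97M-V/def2-TZVP//B3LYP-D3(BJ)/def2-SVP in the gas phase on the substituted carbon at oxygen path, 8.7 kcal/mol, is lower than that on the substituted carbon at carbon path, 12.2 kcal/mol. Then the size of the gap. The blind forecast of 4.0 kcal/mol for the gap by which the substituted carbon at oxygen path would lie below the other, both barriers taken in electronic energy above the separated molecules at ωB97M-V/def2-TZVP//B3LYP-D3(BJ)/def2-SVP in the gas phase, came out 0.5 kcal/mol too large, which counts as a hit.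

Can that gap be stated on its own terms? In the calculation, the barrier in electronic energy above the separated molecules at ωB97M-V/def2-TZVP//B3LYP-D3(BJ)/def2-SVP in the gas phase of the substituted carbon at carbon path lies 3.5 kcal/mol above that of the substituted carbon at oxygen path. The substituted carbon at oxygen path is favoured over the substituted carbon at carbon path, of the paths computed. Does the gap stay when the same two transition states are taken with the method used for the geometries? The barrier in electronic energy above the separated molecules at B3LYP-D3(BJ)/def2-SVP in the gas phase on the substituted carbon at oxygen path, 2.5 kcal/mol, is lower than that on the substituted carbon at carbon path, 6.9 kcal/mol. And once the ring has closed, how do the two products compare? The reaction energy in electronic energy between the separate, relaxed molecules of the two sides at ωB97M-V/def2-TZVP//B3LYP-D3(BJ)/def2-SVP in the gas phase on the substituted carbon at carbon path, -57.2 kcal/mol, is higher than that on the substituted carbon at oxygen path, -64.0 kcal/mol.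

Barrier heights leave open what the two transition states look like. For that, one more convention is needed: the charges are IAO charges and the bond orders are of Wiberg's kind, in the IAO basis, at B3LYP-D3(BJ)/def2-SVP. How far have the new bonds come? C3-C2 has made 30% of its change in bond order at the transition state of the substituted carbon at oxygen path, and O4-C6 has made 22% of its change in bond order. C3-C6 has made 33% of its change in bond order at the transition state of the substituted carbon at carbon path, and O4-C2 has made 25% of its change in bond order. Does either saddle point stand close to its product? The transition state is early in both paths.

Next, where does the charge sit? At the methylene end, the charge on C3 at the transition state of the substituted carbon at oxygen path, -0.17 e, is more positive than that at the transition state of the substituted carbon at carbon path, -0.20 e. The two alkyne carbons carry a charge of -0.36 e on C2 at the transition state of the substituted carbon at oxygen path and a charge of 0.18 e on C6. The other path has a charge of -0.29 e on C2 at the transition state of the substituted carbon at carbon path and a charge of 0.11 e on C6. That leaves the oxygen end of the nitrone. The charge on O4 at the transition state of the substituted carbon at oxygen path, -0.48 e, is more negative than that at the transition state of the substituted carbon at carbon path, -0.42 e. Does the charge on O4 at the transition state go along with the barrier?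

In this pair the lower barrier in electronic energy above the separated molecules at ωB97M-V/def2-TZVP//B3LYP-D3(BJ)/def2-SVP in the gas phase goes with the more negative charge on O4 at the transition state.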